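Straight off the drawing: `COC(=O)[N-:1]/[N+:2](C)=[N:8]/C.O=[N+]([O-])[CH:3]=[CH2:4]>>COC(=O)[N:1]1[N:2](C)[N:8](C)[CH2:4][C@@H:3]1[N+](=O)[O-]`. N1 carries the methoxycarbonyl group and the formal negative charge, N2 in the middle carries a methyl group and the formal positive charge, and N8 at the other end carries a methyl group. On the alkene, C3 carries the nitro group and C4 is the methylene end. Two bonds form, N8-C4 and N1-C3, and the product holds a five-membered ring of N1, N2, N8, C4 and C3.

The step drawn here, read from left to right, is a 1,3-dipolar cycloaddition of an azimine to an alkene.

The forecaster judged the dipole electron-rich and the alkene electron-poor. It reasoned that the carbamate group would drain density from N1 and that N8 would be the nucleophilic end attacking C4. N8-C4 should run ahead of N1-C3, with negative charge collecting on C3 next to the nitro group. The forecaster concluded that this polarized and uneven bond making would bring the barrier down against a neutral, symmetric case. For the overall energy, the forecaster reasoned that swapping two pi bonds for two new carbon-nitrogen sigma bonds would run downhill. It argued that lost delocalization in the dipole and lost conjugation at the nitro group would temper that gain. Lone-pair repulsion among three contiguous ring nitrogens should temper it further.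

Now the climb itself. Energies are given in electronic energy at ωB97M-V/def2-TZVP//B3LYP-D3(BJ)/def2-SVP in the gas phase and a barrier is counted from the separated molecules, unless something else is named. This step's numbers are for its exo transition state. The calculation gives a barrier of 7.6 kcal/mol in electronic energy above the separated molecules at ωB97M-V/def2-TZVP//B3LYP-D3(BJ)/def2-SVP in the gas phase. On the height of that climb: the blind forecast of 11.0 kcal/mol for the barrier in electronic energy above the separated molecules at ωB97M-V/def2-TZVP//B3LYP-D3(BJ)/def2-SVP in the gas phase came out 3.4 kcal/mol too high.

Same saddle point, different bookkeeping. Next on the ladder comes a barrier of 9.3 kcal/mol in electronic energy with zero-point energy above the separated molecules at ωB97M-V/def2-TZVP//B3LYP-D3(BJ)/def2-SVP in the gas phase. The following rung holds a barrier of 8.6 kcal/mol in enthalpy above the separated molecules at ωB97M-V/def2-TZVP//B3LYP-D3(BJ)/def2-SVP in the gas phase. The rung after that carries a barrier of 23.3 kcal/mol in free energy (harmonic, 1 atm) above the separated molecules at ωB97M-V/def2-TZVP//B3LYP-D3(BJ)/def2-SVP in the gas phase. The low-mode rung shows a barrier of 23.4 kcal/mol in free energy (low modes after Grimme, 1 atm) above the separated molecules at ωB97M-V/def2-TZVP//B3LYP-D3(BJ)/def2-SVP in the gas phase.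

A standard state for dissolved molecules refers each free energy to a fixed concentration of unit molarity, in place of a fixed pressure. On that reference the calculation reaches a barrier of 21.4 kcal/mol in free energy (harmonic, 1 M) above the separated molecules at ωB97M-V/def2-TZVP//B3LYP-D3(BJ)/def2-SVP in the gas phase. The low-mode version comes to a barrier of 21.5 kcal/mol in free energy (low modes after Grimme, 1 M) above the separated molecules at ωB97M-V/def2-TZVP//B3LYP-D3(BJ)/def2-SVP in the gas phase.

Where does the step lead? The path closes on a reaction energy of -37.4 kcal/mol in electronic energy between the minima at the two ends of the path at ωB97M-V/def2-TZVP//B3LYP-D3(BJ)/def2-SVP in the gas phase. It also carries a reaction energy of -32.3 kcal/mol in electronic energy between the minima at the two ends of the path at B3LYP-D3(BJ)/def2-SVP in the gas phase. The step delivers a reaction energy of -51.6 kcal/mol in electronic energy between the separate, relaxed molecules of the two sides at ωB97M-V/def2-TZVP//B3LYP-D3(BJ)/def2-SVP in the gas phase. The blind forecast of -30.0 kcal/mol for the reaction energy in electronic energy between the separate, relaxed molecules of the two sides at ωB97M-V/def2-TZVP//B3LYP-D3(BJ)/def2-SVP in the gas phase came out 21.6 kcal/mol too high.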